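`C[CH:4]=[N+:6]=[N-:3].C[C:9]#[C:8]C(F)(F)F>>C[C@H:4]1[N:6]=[N:3][C:8](C(F)(F)F)=[C:9]1C`

`C[CH:4]=[N+:6]=[N-:3].CS[C:8]#[C:9]C>>CS[C:8]1=[C:9](C)[C@@H:4](C)[N:6]=[N:3]1`

The two reactions shown share their class: either one, taken from left to right as drawn, is a 1,3-dipolar cycloaddition of a diazo compound to an alkyne.

The one group that is changed is the substituent on C8: a trifluoromethyl group in the trifluoromethyl member, a methylthio group in the methylthio member. On the left-hand side of each reaction stand two molecules. One is the same diazo compound in both members: C4 carries a methyl group and a hydrogen and is double-bonded to the positively charged N6, which is bonded in turn to the negatively charged terminal N3. The other is an alkyne whose triple bond joins C9, which carries a methyl group, to C8. On the right-hand side stands one neutral molecule, a five-membered ring of C4, N6, N3, C8 and C9. In both reactions the right-hand side has two bonds that the left-hand side lacks, C4-C9 and N3-C8. No link between two atoms is gone: C4-N6 drops to a single bond, and C9-C8, triple on the left-hand side, is a double bond in the ring. The changed group sits on C8, an atom whose bonds change: on the left-hand side at one end of the triple bond, on the right-hand side on the ring carbon bonded to N3 and C9. The trifluoromethyl group is attached through its carbon, the methylthio group through its sulfur.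

The same structures, those optimised in the gas phase, are used in both media; a reaction energy is, for both members, the difference between the separate, relaxed molecules of the two sides, left-hand side subtracted from right-hand side; which member has the lower, that is the more negative, reaction energy is said only for differences above 1.0 kcal/mol; neither the kind of energy nor the level changes: each number is an electronic reaction energy at B3LYP-D3(BJ)/def2-SVP. In the gas phase the reaction energy of the trifluoromethyl member is -57.0 kcal/mol and that of the methylthio member -55.9 kcal/mol; the two differ by 1.1 kcal/mol, with the trifluoromethyl member the lower. The trifluoromethyl member's reaction energy in a conductor-like polarizable continuum model of toluene amounts to -58.1 kcal/mol, the methylthio member's to -56.2 kcal/mol; the difference comes to 1.9 kcal/mol, and the lower value belongs to the trifluoromethyl member. On paper, the methylthio member's reaction forwards and the trifluoromethyl member's backwards add up to an exchange, whose energy is the methylthio member's reaction energy less the trifluoromethyl member's. Between the gas phase and the conductor-like model of toluene the shifts in reaction energy are -1.1 kcal/mol for the trifluoromethyl member, -0.3 kcal/mol for the methylthio member; the difference between the two changes by 0.8 kcal/mol, from +1.1 kcal/mol to +1.9 kcal/mol. For 329 pairs from 315 reactions of the class, this change of medium shifts a reaction energy by 0.5 kcal/mol and the difference within a pair by 0.3 kcal/mol, median sizes; in eight pairs out of ten the difference changes by at most 0.8 kcal/mol; 261 pairs can be ranked in the gas phase, and in the conductor-like model of toluene the ranking is unchanged in 241, reversed in none and lost, as too close, in 20; that count includes this pair. Looking ahead to the next pair of this class, the difference in the conductor-like model of toluene can be put equal to the one in the gas phase, a rule that is off by 0.8 kcal/mol or less eight times out of ten; in 241 of the 261 ranked pairs the lower member stays the same; single reaction energies are shifted more, but less than twice as much: 0.5 kcal/mol against 0.3 kcal/mol in the median; the accuracy of the continuum model is not what these counts test. For this pair the rule is off by 0.8 kcal/mol, a miss within the 0.8 kcal/mol that covers eight pairs in ten; in the gas phase as in the conductor-like model of toluene, the lower reaction energy belongs to the trifluoromethyl member.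

How often such an estimate holds was counted on some computed cases of the class; for further cases it may hold less often.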